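`CC(C)[C:6]#[N+:3][O-:2].COC[C:7]#[CH:1]>>COC[c:7]1[c:6](C(C)C)[n:3][o:2][cH:1]1`

`CC(C)[C:6]#[N+:3][O-:2].FC(F)(F)[C:7]#[CH:1]>>CC(C)[c:6]1[n:3][o:2][cH:1][c:7]1C(F)(F)F`

Each of the two reactions drawn here, read from left to right, is a 1,3-dipolar cycloaddition of a nitrile oxide to an alkyne.

The methoxymethyl member and the trifluoromethyl member differ in a single group, the one on C7 of the alkyne: the methoxymethyl member has there a methylene carbon carrying a methoxy oxygen, and the trifluoromethyl member has a carbon carrying three fluorine atoms. In each alkyne, C7 is the substituted carbon and C1 is the terminal carbon, which bears hydrogen. The nitrile oxide is the same molecule in both reactions: an isopropyl group stands on C6, C6 is triply bonded to N3, and N3 is joined to O2, with a formal positive charge on N3 and a formal negative charge on O2. In both reactions two bonds form, C6-C7 and O2-C1, and as drawn no bond breaks. C6-N3 and C7-C1, each triple in the reactants, are ring bonds in the products. The changed group sits directly on C7, an atom that gains a new bond. Each product is an isoxazole, a five-membered ring of O2, N3, C6, C7 and C1 that carries no formal charges; the isopropyl group stands on C6, the changed group on the neighbouring C7, and hydrogen on C1.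

Both members' barriers are counted from the separated molecules; each structure is the one optimised in the gas phase, with the solvent model added by a single-point calculation; every barrier below is an electronic energy at B3LYP-D3(BJ)/def2-SVP; at 1.0 kcal/mol or less a gap counts as too close to call.

The barriers in the gas phase are 7.9 kcal/mol for the methoxymethyl member and 4.7 kcal/mol for the trifluoromethyl member; between the two lies a gap of 3.2 kcal/mol, the trifluoromethyl member being the lower.

For the methoxymethyl member the barrier in a conductor-like polarizable continuum model of toluene is 9.7 kcal/mol, for the trifluoromethyl member it is 6.4 kcal/mol; between the two lies a gap of 3.3 kcal/mol, the trifluoromethyl member being the lower.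

The change from the gas phase to the conductor-like model of toluene moves the methoxymethyl member's barrier by +1.8 kcal/mol and the trifluoromethyl member's by +1.7 kcal/mol; the gap, the trifluoromethyl member's barrier less the methoxymethyl member's, goes from -3.2 kcal/mol to -3.3 kcal/mol: a move of 0.1 kcal/mol.

Taking the counted pairs of the class together, 244 pairs of 171 reactions, 1.1 kcal/mol is the median size of a barrier's move and 0.2 kcal/mol that of a gap's; eight of ten gaps move by 0.5 kcal/mol or less; of the 130 pairs with a called gap in the gas phase the order is the same in the conductor-like model of toluene for 116, the other way round for none and too close to call for 14; the class's count takes in this pair too.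

Should a further pair of this class come up, the gap in the conductor-like model of toluene is estimated as the gap in the gas phase, plus or minus 0.5 kcal/mol in eight cases of ten; against a gap's 0.2 kcal/mol, a barrier's own median move is 1.1 kcal/mol: twice as much or more; these numbers leave aside how near the continuum model comes to the truth.

Here the gap moves by 0.1 kcal/mol, which is within the allowance of 0.5 kcal/mol; the pair's order holds: the trifluoromethyl member has the lower barrier in the gas phase and in the conductor-like model of toluene.

How often such an estimate holds was counted on some computed cases of the class; for further cases it may hold less often.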